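What the forecaster could see was the drawing and the list of bonds that change, and it saw no number from the calculation. As a synthetic chemist I start from the same place, with a pencil and the structures. Here is the step as drawn: `C[Se@:2](=[O:8])[CH2:5][CH:6](CC#N)CC#N>>C[Se:2][OH:8].N#CC[C:6](CC#N)=[CH2:5]`. The step drawn here, read from left to right, is a selenoxide syn elimination.

Read the left side first. Selenium Se2 carries a methyl group and the oxygen O8, and it is tied to the methylene carbon C5. Next door, C6 carries H6 and two cyanomethyl arms, each ending in a cyano group. On the right side the selenium fragment has become `C[Se:2][OH:8]` and the carbon skeleton has become `[CH2:5]=[C:6](CC#N)CC#N`. The drawing asks for one new bond and two broken ones: H6-O8 forms, while H6-C6 and C5-Se2 break. Along the way C6-C5 rises to a double bond and Se2-O8 drops to a single bond.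

From those structures the forecaster pictured one ring of five atoms, with O8 pulling H6 off C6. The forecaster reasoned that the two cyano groups should make H6 somewhat more acidic than a plain alkyl hydrogen. That should help the hydrogen cross to O8, which the forecaster thought a good internal base. The forecaster thought the two alkyl-type groups on C6 should steady the new double bond. It argued that a carbon-selenium bond should be long, weak and easy to break. The forecaster concluded that these effects should pull the barrier down. For the transition state it expected the carbon-selenium bond to be stretched and the hydrogen to stand between C6 and O8, slightly nearer O8. The forecaster judged the transition state as central. It guessed a value for the barrier and for each of these two distances.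

Turning to the calculation, unless something else is named, an energy here is a free energy (low modes after Grimme, 1 M) at ωB97X-D/def2-TZVP on geometries from B3LYP-D3(BJ)/def2-SVP in the gas phase and a barrier is counted from the minimum at the reactant end of the path. How high is the climb from `C[Se@](=O)CC(CC#N)CC#N`? The calculation puts it at a 23.0 kcal/mol barrier in free energy (low modes after Grimme, 1 M) above the minimum at the reactant end of the path at ωB97X-D/def2-TZVP//B3LYP-D3(BJ)/def2-SVP in the gas phase. The blind forecast of 21.0 kcal/mol for the barrier in free energy (low modes after Grimme, 1 M) above the minimum at the reactant end of the path at ωB97X-D/def2-TZVP//B3LYP-D3(BJ)/def2-SVP in the gas phase proved 2.0 kcal/mol too low, which counts as a hit. The full step comes with a reaction energy of -3.0 kcal/mol in free energy (low modes after Grimme, 1 M) between the minima at the two ends of the path at ωB97X-D/def2-TZVP//B3LYP-D3(BJ)/def2-SVP in the gas phase.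

Next, the saddle point itself. It has a single imaginary frequency of 1225i cm-1. Which atoms move in that mode? Of the stretching of the three forming and breaking bonds in the imaginary mode, H6-O8 makes up 50%, and of the stretching of the three forming and breaking bonds in the imaginary mode, H6-C6 makes up 50%. Of the stretching of the three forming and breaking bonds in the imaginary mode, C5-Se2 makes up 0%. Around the C6-C5 bond the structure shows an angle H6-C6-C5-Se2 of -3° at the transition state.

Now the distances, one bond at a time. Start with the hydrogen on C6, where the calculation has an H6-C6 distance of 1.10 Å at the reactant end of the path and then an H6-C6 distance of 1.35 Å at the transition state. The new bond on oxygen ends the path with an H6-O8 distance of 0.97 Å at the product end of the path. Back at the transition state, the same bond shows an H6-O8 distance of 1.25 Å at the transition state. The forecast of 1.25 Å for H6-O8 proved exactly right, which counts as a hit. The carbon-selenium bond runs from a C5-Se2 distance of 2.01 Å at the reactant end of the path to a C5-Se2 distance of 2.44 Å at the transition state. The forecast of 2.35 Å for C5-Se2 proved 0.09 Å too short, which counts as a hit.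

Two more measures need defining. By bond order is meant the Wiberg bond order in the IAO basis, by charge the IAO charge, at B3LYP-D3(BJ)/def2-SVP. The three bonds on the drawing stand at a bond order of 0.44 for H6-O8 at the transition state, a bond order of 0.45 for H6-C6 and a bond order of 0.51 for C5-Se2. The bond order of C5-Se2 at the transition state, 0.51, is larger than that of H6-C6, 0.45. The two neighbouring bonds in the ring show a bond order of 1.30 for C6-C5 at the transition state and a bond order of 1.07 for Se2-O8.

Charge is the other thing a chemist wants to follow around the ring. At selenium the calculation has 1.09 e on Se2 at the reactant end of the path against 0.74 e on Se2 at the transition state. At the oxygen the pair is -0.88 e on O8 at the reactant end of the path and -0.71 e on O8 at the transition state. The travelling hydrogen carries 0.14 e on H6 at the reactant end of the path and 0.23 e on H6 at the transition state.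

How far has each bond come by the transition state? Measured along each bond's own change, H6-O8 has covered 51% of the way to its product bond order, and H6-C6 has covered 52% of the way to its product bond order. At the transition state, H6-C6 and H6-O8 are about equally far along. C5-Se2 has covered 40% of the way to its product bond order at the transition state. On average the three forming and breaking bonds stand at 47% of their change in bond order, with a synchronicity of 0.92 at the transition state. The blind forecast that the transition state would be central holds: this is a central transition state.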